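At the reactant end of the path stands a benzene ring with two substituents on adjacent carbons: an allyloxy group and a methylamide group. Drawn with labels on the reacting atoms, the step is `CNC(=O)c1c[cH:4][cH:9][cH:6][c:1]1[O:10][CH2:3][CH:2]=[CH2:11]>>CNC(=O)C1=C[CH:4]=[CH:9][C@H:6]([CH2:11][CH:2]=[CH2:3])[C:1]1=[O:10]`. As drawn, from left to right, this step is a Claisen-type [3,3]-sigmatropic rearrangement of an allyl vinyl or allyl aryl ether, sulfide or amine. In the ether, O10 is bonded to the ring carbon C1 and to the methylene carbon C3, C3 is bonded to C2, and C2 carries the terminal methylene carbon C11. C6 is the ring carbon bonded to C1 that bears a hydrogen, and its other ring neighbour is C9, which is bonded in turn to C4. The methylamide group stands on the other ring neighbour of C1 in both structures. As drawn, C6-C11 forms and O10-C3 breaks. Around them, C1-O10 rises to a double bond, C3-C2 rises to a double bond and C2-C11 drops to a single bond. In the ring of the product, C9-C4 is drawn as a double bond, C6-C9 and C6-C1 as single bonds, and C6 carries the allyl chain through C11.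

Unless something else is named, an energy here is an electronic energy at B3LYP-D3(BJ)/def2-SVP in the gas phase and a barrier is counted from the minimum at the reactant end of the path. Bond orders are Wiberg bond orders in the IAO basis. The two bonds to read along the path are O10-C3 and C6-C11. At 23% of the stretch of the path in which the bonds change, the electronic energy at B3LYP-D3(BJ)/def2-SVP in the gas phase is 20.8 kcal/mol above the minimum at the reactant end of the path, with C6-C11 at 2.51 Å (bond order 0.11), O10-C3 at 1.82 Å (0.62).

Where does the transition state lie? The transition state comes at 51% of the stretch of the path in which the bonds change. At the saddle point, the six atoms of the ring in which the bonds form and break lie roughly as in the chair form of cyclohexane. How high does that saddle point stand? The calculation gives a 27.2 kcal/mol barrier at B3LYP-D3(BJ)/def2-SVP in the gas phase, in electronic energy, above the minimum at the reactant end of the path. Beside it stands a 34.6 kcal/mol barrier at ωB97M-V/def2-TZVP//B3LYP-D3(BJ)/def2-SVP in the gas phase, in electronic energy, above the minimum at the reactant end of the path. Is the transition state early, central or late? Early or late is judged here by the bond orders: on average the two forming and breaking bonds have come 53% of their way at the transition state (early under 40%, late over 60%), which makes it central; the place on the way, in per cent of the stretch, is a second measure.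

Do C6-C11 and O10-C3 change together, or one after the other? Along the path C6-C11 lags behind O10-C3. O10-C3 reaches half of its change at 36% of the stretch of the path in which the bonds change, and C6-C11 reaches half of its change at 63% of that stretch. Along the path the bonds change in one stage.

Past the saddle point, C6-C11 and O10-C3 are again the bonds to read. At 74% of the stretch of the path in which the bonds change, the electronic energy at B3LYP-D3(BJ)/def2-SVP in the gas phase is 23.1 kcal/mol above the minimum at the reactant end of the path, with C6-C11 at 1.98 Å (bond order 0.61), O10-C3 at 2.38 Å (0.11). The point at 74% of that stretch is not the path's end: its energy stands 16.7 kcal/mol above the minimum at the product end of the path. The step computed here has a 6.4 kcal/mol reaction energy at B3LYP-D3(BJ)/def2-SVP in the gas phase, in electronic energy, between the minima at the two ends of the path.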